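Here is the step as drawn, and I want you to begin with the groups on its reacting atoms: `COC(=O)[C:5](=[CH2:6])/[CH:1]=[CH:9]/COC/[CH:7]=[CH:8]/Cl>>COC(=O)[C:5]1=[CH:1][C@H:9]2COC[C@H:7]2[C@H:8](Cl)[CH2:6]1`. The step drawn here, read from left to right, is an intramolecular Diels-Alder reaction.

What do you see at the four-carbon end of the reactant `[CH2:6]=[C:5](/[CH:1]=[CH:9]/COC/[CH:7]=[CH:8]/Cl)C(=O)OC`? C6 is an unsubstituted methylene end, doubly bonded to C5. C5 bears the methyl ester group, attached through its carbonyl carbon, and is singly bonded to C1. C1 carries one hydrogen and is doubly bonded to C9. C9 carries one hydrogen and the tether. These four carbons, C6, C5, C1 and C9, make up the diene, with the ester on the inner carbon C5 and the tether on the terminal carbon C9.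

Where does that tether lead? From C9 it runs through a methylene carbon, an ether oxygen and another methylene carbon to C7. C7 carries one hydrogen and is doubly bonded to C8. C8 bears the chlorine and one hydrogen. You now have the other reacting double bond, held in the same molecule.

Which bonds change? C6-C8 forms, and C9-C7 forms. C5-C1 rises to a double bond. Each of C6-C5, C1-C9 and C8-C7 drops to a single bond.

What is new in the product `COC(=O)[C:5]1=[CH:1][C@H:9]2COC[C@H:7]2[C@H:8](Cl)[CH2:6]1`? A six-membered all-carbon ring has closed, and it shares C9-C7 with a new five-membered ring that holds the oxygen. C6 is now a ring methylene. C8 bears the chlorine as a stereocentre, and C9 and C7 are stereocentres at the ring fusion, each with one hydrogen.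

Barriers from the reactant at its lowest located minimum, in electronic energy, in the gas phase, on geometries optimised at B3LYP-D3(BJ)/def2-SVP. Between B3LYP-D3(BJ)/def2-SVP and ωB97M-V/def2-TZVP this step's barrier moves by +4.5 kcal/mol: from 19.8 kcal/mol to 24.3 kcal/mol. Its class, 329 steps computed alike, has a median of +5.0 kcal/mol for that change, with eight of ten from +4.1 kcal/mol to +6.1 kcal/mol: this step lies inside that span. The barrier at B3LYP-D3(BJ)/def2-SVP with the class's median added came within 1.1 kcal/mol of the barrier at ωB97M-V/def2-TZVP in eight of ten or more of these steps: allow for as much on a next step of the class. On this step itself 19.8 kcal/mol with the median added gives 24.8 kcal/mol, 0.5 kcal/mol from the 24.3 kcal/mol at ωB97M-V/def2-TZVP: within that allowance.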